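Seeing `C1COc2[c:9](O1)[cH:6][c:4](cc2)S(N[C@H]1CCN(S(=O)(=O)c2c(cccc2F)F)C1)(=O)=O.[CH3:7]>>C1=C[C:4](S(=O)(N[C@@H]2CN(CC2)S(c2c(F)cccc2F)(=O)=O)=O)[C@H:6]([CH3:7])[C:9]2=C1OCCO2`, the forecaster thought that the ring should begin to give up its stability before the new bond pays much back. It reasoned that the step should release energy and still have a real barrier.

The drawing shows an addition of a small carbon radical to a ring carbon of a six-membered aromatic ring.

The forecaster reasoned that attack at C6 should put much of the unpaired spin on C4, next to the sulfonyl group, and on C9, next to the oxygen. It reasoned that the ring position para to C6 should share the spin as well. The forecaster thought that the sulfonyl group should stabilize neighbouring spin a little. It also reasoned that this group should thin the electrons of the ring, which should suit the slightly nucleophilic methyl radical. The oxygen should add some further help through its lone pair. The forecaster judged that these effects should bring the electronic barrier slightly beneath that of plain benzene. It expected a small penalty from the sulfonyl group beside the attacked carbon. The forecaster reasoned that two species becoming one should add a cost of its own in free energy at one atmosphere. It reasoned that an addition releasing energy should have an early transition state, with the forming C6-C7 bond long.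

For the energies that follow, the scale is gas-phase free energy (low modes after Grimme, at 298 K and 1 atm), from the separated molecules. Behind both geometries and energies stands the neural network potential OrbMol v2.

The addition at C6 faces a 16.3 kcal/mol barrier. The blind forecast of 15.5 kcal/mol for the barrier came out 0.8 kcal/mol too low. The step as a whole carries a -7.8 kcal/mol reaction energy between the isolated, relaxed molecules of the two sides. A single initial conformer underlies the barrier.

Now the geometry. In the product as drawn, C6 bears a hydrogen and the methyl carbon C7, C4 is drawn as the radical centre, and C4-C6 and C9-C6 drop to single bonds. Around C6 the ring shows C4-C6 at 1.39 Å at the path's start and C9-C6 measuring 1.38 Å at the start of the path. Next come C4-C6 measuring 1.41 Å in the transition structure and C9-C6 measuring 1.41 Å in the transition structure. Then the ring has C4-C6 of length 1.50 Å in the path's last minimum and C9-C6 measuring 1.49 Å at the path's product end.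

That leaves the new bond, which appears with C6-C7 of length 1.55 Å at the path's product end and C6-C7 measuring 2.22 Å in the transition state. The forecast of 2.30 Å for C6-C7 ended up 0.08 Å too long. The potential was trained to match ωB97M-V with def2-TZVPD. To match DFT on like steps, the energy of the separated reactants was raised by four tenths of a kcal/mol.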